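The forecaster thought first of the short chain that links the two heteroatoms of the reactant. The reaction as drawn is `C/[N:8]=[CH:3]/[CH:1]=[CH:5]\[O:7][C:2](=O)c1ccc(F)cc1>>C[N:8](/[CH:3]=[CH:1]\[CH:5]=[O:7])[C:2](=O)c1ccc(F)cc1`. As drawn, from left to right, this step is a 1,5-shift of an acyl group from oxygen to nitrogen.

In the reactant N8 bears a methyl group and is double-bonded to C3. C3 is joined to C1, C1 is double-bonded to C5, and C5 carries O7. O7 is bonded to C2, the carbonyl carbon of the fluorobenzoyl group. In the product C2 is bonded to N8, and O7 is the aldehyde oxygen on C5. N8-C2 forms and O7-C2 breaks in the same step. Along the chain, N8-C3 drops to a single bond, C3-C1 rises to a double bond, C1-C5 drops to a single bond and C5-O7 rises to a double bond.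

The forecaster pictured a cyclic transition state in which the nitrogen lone pair would add to C2 while O7-C2 loosened. The forecaster reasoned that the electrons of the chain would relocate as this happened. The forecaster judged that the need to build a pseudo-tetrahedral carbon at C2 would keep the saddle point central. The forecaster reasoned that a favourable cyclic arrangement without charge separation beyond the polarised carbonyl should set the height of the barrier, and that the fluorophenyl and methyl groups would change little. The forecaster expected the forming N8-C2 to be longer than the breaking O7-C2 at the saddle point.

The calculation can now be taken up, beginning with the shape of the path. From reactant to product, the path has a single stage. Energies enter at this point. Unless something else is named, an energy here is an electronic energy at ωB97M-V/def2-TZVP on geometries from B3LYP-D3(BJ)/def2-SVP in the gas phase, and a barrier is counted from the reactant at its lowest located minimum. The step as a whole comes with a reaction energy of -3.2 kcal/mol in electronic energy between the separate, relaxed molecules of the two sides at ωB97M-V/def2-TZVP//B3LYP-D3(BJ)/def2-SVP in the gas phase. Two continuum media have been tried on the climb. Going from the gas phase to the SMD (solvation model based on density) continuum model of toluene at B3LYP-D3(BJ)/def2-SVP, in electronic energy, lowers the barrier, counted from the reactant at its lowest located minimum, by 1.8 kcal/mol. Going from the gas phase to the SMD (solvation model based on density) continuum model of acetonitrile at B3LYP-D3(BJ)/def2-SVP, in electronic energy, lowers the barrier, counted from the reactant at its lowest located minimum, by 2.9 kcal/mol. Across five levels of theory, on the geometries optimised at B3LYP-D3(BJ)/def2-SVP, the saddle point's and those of the minima on both sides, the barrier in electronic energy above the reactant at its lowest located minimum in the gas phase comes to 13.1 kcal/mol at B3LYP-D3(BJ)/def2-SVP, 14.6 kcal/mol at B3LYP-D3(BJ)/6-31G(d), 15.6 kcal/mol at M06-2X/6-31G(d), 13.7 kcal/mol at PBE0-D3(BJ)/def2-TZVP and 14.7 kcal/mol at ωB97M-V/def2-TZVP. The blind forecast of 22.0 kcal/mol for the barrier in electronic energy above the reactant at its lowest located minimum at ωB97M-V/def2-TZVP//B3LYP-D3(BJ)/def2-SVP in the gas phase was 7.3 kcal/mol too high.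

The geometry of the saddle point is the next question. The path closes with N8-C2 measuring 1.43 Å at the product end of the path, and it passes through N8-C2 measuring 1.83 Å at the transition state. The forecast of 1.90 Å for N8-C2 was 0.07 Å too long, which counts as a hit. The path opens with O7-C2 measuring 1.38 Å at the reactant end of the path, and it passes through O7-C2 measuring 1.54 Å at the transition state. The forecast of 1.85 Å for O7-C2 was 0.31 Å too long.

The electronic structure of the same point remains. The bond orders are of Wiberg's kind, in the IAO basis and the charges are IAO charges, at B3LYP-D3(BJ)/def2-SVP. The saddle point carries a bond order of 0.47 for N8-C2 at the transition state and a bond order of 0.69 for O7-C2. Along the chain the same point has a bond order of 1.22 for C3-C1 and a bond order of 1.25 for C5-O7. Next to them stand a bond order of 1.65 for N8-C3 and a bond order of 1.57 for C1-C5. Among the atoms, the path opens with N8 with a charge of -0.26 e at the reactant end of the path, and the saddle point has N8 with a charge of -0.17 e at the transition state. The oxygen pairs O7 with a charge of -0.32 e at the reactant end of the path with O7 with a charge of -0.34 e at the transition state. The carbonyl carbon pairs C2 with a charge of 0.52 e at the reactant end of the path with C2 with a charge of 0.50 e at the transition state.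

Progress can be stated bond by bond. N8-C2 has made 46% of its change in bond order, and O7-C2 has made 29% of its change in bond order. On average the two forming and breaking bonds stand at 37% of their change in bond order. As for where the saddle point stands on the path, the blind forecast that the transition state would be central does not hold: the transition state is early.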